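Notes to self on the boat path of this rearrangement, starting with what the forecaster had in hand. It saw the two structures, `C=COC/C=C/OC(C)C` going to `C=C[C@@H](CC=O)OC(C)C`, the list of bonds that change, the boat shape of the six-atom ring at the transition state, and the method. It saw none of the energies, lengths or bond orders.

Reading the drawing with labels, `CC(C)O/[CH:4]=[CH:9]/[CH2:3][O:8][CH:6]=[CH2:1]>>CC(C)O[C@H:4]([CH2:1][CH:6]=[O:8])[CH:9]=[CH2:3]`: C1-C4 forms and O8-C3 breaks. C6-O8 rises to a double bond, so the vinyl ether end becomes an aldehyde. C3-C9 rises to a double bond, C1-C6 drops to a single bond, and C9-C4 drops to a single bond. The isopropoxy group sits on C4, the carbon that receives the new bond.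

The forecaster reasoned that a boat should cost extra over a chair for an open-chain substrate. It thought that the alkoxy group on C4 would support positive charge on the allyl end if the carbon-oxygen bond ran on before the carbon-carbon bond. The forecaster expected the breaking bond to be already stretched at the saddle point while the forming bond would still be long. It reasoned that the same group should take something off the barrier, and that this would partly offset the boat penalty. The forecaster pictured the overall progress as midway between reactant and product.

Now the geometry. O8-C3 starts from O8-C3 measuring 1.43 Å at the reactant end of the path, and the optimised saddle point has O8-C3 measuring 2.11 Å at the transition state. For this breaking bond, the forecast of 1.95 Å for O8-C3 was 0.16 Å too short. The partner bond shows C1-C4 measuring 2.46 Å, on its way to C1-C4 measuring 1.56 Å at the product end of the path. The blind forecast of 2.35 Å for C1-C4 at the transition state was 0.11 Å too short, which counts as a hit.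

Next question: how far along is each bond? A convention to keep in mind: the charges are IAO charges and the bond orders are of Wiberg's kind, in the IAO basis, at B3LYP-D3(BJ)/def2-SVP. The calculation finds an O8-C3 bond order of 0.29 at the transition state and a C1-C4 bond order of 0.26. In terms of progress, O8-C3 stands at 69% of its change in bond order, and C1-C4 stands at 28% of its change in bond order. The mean is what locates the saddle point on the path: on average the two forming and breaking bonds stand at 48% of their change in bond order. On the position of the transition state, the blind forecast that the transition state would be central holds: the saddle point is central.

The remaining ring bonds at that point carry a C6-O8 bond order of 1.46 at the transition state, a C3-C9 bond order of 1.52 and a C1-C6 bond order of 1.50. The bond next to the isopropoxy carbon has a C9-C4 bond order of 1.36.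

Last, the energies. Convention, stated once: what follows is electronic energy at ωB97M-V/def2-TZVP on geometries from B3LYP-D3(BJ)/def2-SVP in the gas phase wherever nothing else is named, with each barrier counted from the minimum at the reactant end of the path. The step comes with a reaction energy in electronic energy between the minima at the two ends of the path at ωB97M-V/def2-TZVP//B3LYP-D3(BJ)/def2-SVP in the gas phase that comes to -8.9 kcal/mol. Across the functionals, the barrier in electronic energy above the minimum at the reactant end of the path in the gas phase, always with the saddle point and the minima on both sides as optimised at B3LYP-D3(BJ)/def2-SVP, comes to 29.0 kcal/mol at B3LYP-D3(BJ)/def2-SVP, 37.6 kcal/mol at M06-2X/6-31G(d), 36.9 kcal/mol at M06-2X/def2-TZVP, 34.7 kcal/mol at ωB97X-D/def2-TZVP and 35.0 kcal/mol at ωB97M-V/def2-TZVP. Against that last value, the blind forecast of 34.0 kcal/mol for the barrier in electronic energy above the minimum at the reactant end of the path at ωB97M-V/def2-TZVP//B3LYP-D3(BJ)/def2-SVP in the gas phase was 1.0 kcal/mol too low, which counts as a hit.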